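`CC[C:11]1=[C:7](C(=O)OC)[C@:4]2(C)[N:9]=[N:2][C@H:10]1[N:1]=[N:6]2`

Take C4-N6 and N1-C10 in `CC[C:11]1=[C:7](C(=O)OC)[C@:4]2(C)[N:9]=[N:2][C@H:10]1[N:1]=[N:6]2>>CC[c:11]1[cH:10][n:2][n:9][c:4](C)[c:7]1C(=O)OC.[N:1]#[N:6]`: which bonds have to be made here, and which broken? As drawn, from left to right, this step is a retro-Diels-Alder loss of dinitrogen from the bicyclic adduct of an azine and an alkyne. Both of these bonds break. Between atoms that stand apart in the reactant, nothing new is made. What is that reactant? It is a bicycle of eight ring atoms, with C4 and C10 as its bridgeheads. Three bridges of two atoms run between them: C7 and C11, joined by a double bond; N9 and N2, joined by a double bond; N6 and N1, joined by a double bond. What sits on these atoms? C4 carries a methyl group and C10 a hydrogen, and both are stereocentres as drawn. C7 carries the methyl ester group and C11 the ethyl group. Where does the bridge of N6 and N1 end up? It leaves as dinitrogen, `N#N`, with a triple bond between those two atoms. And what remains? It is `CC[c:11]1[cH:10][n:2][n:9][c:4](C)[c:7]1C(=O)OC`, a six-membered ring of C4, C7, C11, C10, N2 and N9, with its two nitrogens side by side. In that ring, C4-N9, C4-C7, C10-N2 and C10-C11 gain double-bond character, and N2-N9 drops to a single bond. C4 now bears N9, C7 and its methyl group; C10 bears N2, C11 and its hydrogen. Both barriers are electronic energies in the gas phase, counted from the reactant at its lowest located minimum, on geometries from B3LYP-D3(BJ)/def2-SVP. The barrier of this step: 1.3 kcal/mol at B3LYP-D3(BJ)/def2-SVP; 2.1 kcal/mol at ωB97M-V/def2-TZVP; the move, +0.8 kcal/mol. The class's own record, 54 steps computed alike: a median move of +0.9 kcal/mol, eight of ten from +0.7 kcal/mol to +1.1 kcal/mol: this step lies inside that span. What carries over to a next step computed alike is the barrier at B3LYP-D3(BJ)/def2-SVP plus the class's median, with an allowance of 0.2 kcal/mol, as an estimate of the barrier at ωB97M-V/def2-TZVP: for eight of ten or more of the counted steps the allowance was enough. By themselves this step's two barriers differ by 0.8 kcal/mol; once the median is added the distance is 0.1 kcal/mol (the sum: 2.2 kcal/mol): within the allowance. This step is itself among the 54 steps counted.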